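Read the groups off the drawing: `CC(C)=CC[C@@]1([OH:1])C(=O)C(C(=O)CC(C)C)=C(O)C2=C1OC(C)(C)[C@@H](O)C2.CN(C)c1cc[n+:7]([C:2](C)=O)cc1.CC(C)C(=O)[O-:4]>>CC(C)=CC[C@@]1([O:1][C:2](C)=O)C(=O)C(C(=O)CC(C)C)=C(O)C2=C1OC(C)(C)[C@@H](O)C2.CC(C)C(=O)[OH:4].CN(C)c1cc[n:7]cc1`

What surrounds the reacting atoms? O1 carries H1 and sits on a ring carbon that bears no hydrogen. That ring carbon also holds an open chain ending in an alkene, and its ring neighbours are a ketone carbonyl carbon and an alkene carbon. C2 is the carbonyl carbon of the acetyl group, with a methyl group beside it, and it is bonded to N7, the positively charged ring nitrogen of the acetyl dimethylaminopyridinium. A dimethylamino group stands across that ring from N7. O4 is the formally negative oxygen of the isobutyrate.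

Which bonds have to change? Setting the two sides against each other, O1-C2 forms and H1-O4 forms, while C2-N7 breaks and O1-H1 breaks. On the right, O1 is an ester oxygen, O4 belongs to the neutral acid, and N7 is the uncharged nitrogen of the pyridine ring. The drawing shows an acyl transfer from an acyl pyridinium ion to an alcohol, with a carboxylate taking the proton.

The drawing leaves the saddle point open. Where does C2 stand between N7 and O1 there? On the side of N7 the computation shows a C2-N7 separation of 1.47 Å at the start of the path, and then C2-N7 measuring 1.56 Å at the saddle point. On the side of O1 the optimised structures have O1-C2 at 1.79 Å in the transition state, and then O1-C2 measuring 1.36 Å in the path's last minimum.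

Where does H1 stand between O1 and O4? For the bond it gives up, the computed structures show O1-H1 at 1.02 Å at the reactant end of the path, and then O1-H1 measuring 1.55 Å in the transition state. For its new partner there is H1-O4 measuring 1.02 Å at the saddle point, and then H1-O4 measuring 0.97 Å at the product end of the path.

The next question concerns the bonding at the saddle point, and for it, Wiberg bond orders stem from GFN2-xTB. What do the two contacts of C2 amount to there? They come out as a bond order of 0.48 for O1-C2 in the transition state and a bond order of 0.76 for C2-N7. And the two contacts of H1? Here the calculation returns a bond order of 0.12 for O1-H1 and a bond order of 0.71 for H1-O4.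

How high is the barrier, and where does the step finish? For the energies, barriers count from the path's first minimum, in gas-phase electronic energy; at the reactant end the molecules form a single complex. The neural network potential OrbMol v2 provided the energies and structures. The potential imitates ωB97M-V/def2-TZVPD. Each electronic energy holds a correction from a small network trained on like steps at the potential's target DFT level. The step has a 10.2 kcal/mol barrier. It closes with an energy of reaction of -7.7 kcal/mol, between the two end minima, where the products stay together as one complex. A single arrangement and conformer of the partners was followed, and a lower one is not ruled out. Electronic energies hold no zero-point energy, and a hydrogen moves in this step. At the end of this path the pyridine has left the carbon; a shallow tetrahedral adduct on the way is not ruled out at the reference level.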